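What changes, bond by bond, when this ring gives up carbon monoxide, and how high is the barrier?

Let us take it slowly and read the groups off the drawing, `CC(=O)OC[C:5]1=[C:6](Cl)[C:9](=[O:3])[C:10](=[O:4])[O:1]1>>CC(=O)OC[C:5]([C:6](Cl)=[C:9]=[O:3])=[O:1].[C-:10]#[O+:4]`: C5 carries the acetoxymethyl group, C6 carries chlorine, and C9 and C10 carry the carbonyl oxygens O3 and O4.

The step drawn here, read from left to right, is a loss of carbon monoxide from a furan-2,3-dione to an alpha-oxoketene.

The reactant, `CC(=O)OC[C:5]1=[C:6](Cl)[C:9](=[O:3])[C:10](=[O:4])[O:1]1`, holds a five-membered ring. In it, O1 links C5 to C10, a double bond joins C5 to C6, and the two carbonyl carbons C9 and C10 are neighbours. O1-C10 breaks and C10-C9 breaks, which opens the ring and frees C10 with O4. That pair is `[C-:10]#[O+:4]`, carbon monoxide, drawn with a triple bond, a formal minus charge on C10 and a formal plus charge on O4. The other product is the open chain `CC(=O)OC[C:5](=[O:1])[C:6](Cl)=[C:9]=[O:3]`. On the way to it, O1-C5 rises to a double bond, and C5 becomes a ketone carbon bearing the acetoxymethyl group. C6-C5 drops to a single bond, and C9-C6 rises to a double bond. In the drawn product, C6 stands between C5 and C9 and bears the chlorine, while C9 has two double bonds, one to C6 and one to O3.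

Every barrier is taken from the reactant at its lowest located minimum; every barrier here is an electronic energy at B3LYP-D3(BJ)/def2-SVP; nothing was optimised in a solvent model: the gas-phase geometries are kept, and the energy in such a model is computed on them as they are.

The barrier of this step is 30.1 kcal/mol in the gas phase, 31.7 kcal/mol in a conductor-like polarizable continuum model of toluene; the shift with the change of medium is +1.6 kcal/mol.

Across the 368 steps counted in this class, the shift of the barrier has +1.7 kcal/mol as its median and +0.9 kcal/mol to +2.0 kcal/mol as the span of eight in ten; this step is one of the counted; it lies within that span.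

With a further step of the class in view, add 1.7 kcal/mol to the value in the gas phase, and the result estimates that step's barrier in the conductor-like model of toluene; the margin that goes with the estimate is 0.8 kcal/mol, the span's greatest distance from the median; the margin speaks of the shift alone and leaves open whether the continuum model is right.

Taking this step as the case, 30.1 kcal/mol plus 1.7 kcal/mol is 31.8 kcal/mol; the calculation in the conductor-like model of toluene gives 31.7 kcal/mol; the two lie 0.1 kcal/mol apart, inside the margin; without the 1.7 kcal/mol of the rule the gap is 1.6 kcal/mol.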